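Notes for later:

`CC(C)/[CH:7]=[S+:9]/[O-:8].O=C(C(F)(F)F)[CH:1]=[CH2:2]>>CC(C)[C@H:7]1[S:9][O:8][CH2:2][C@@H:1]1C(=O)C(F)(F)F`

`CC(C)/[CH:7]=[S+:9]/[O-:8].O=C[CH:1]=[CH2:2]>>CC(C)[C@H:7]1[S:9][O:8][CH2:2][C@@H:1]1C=O`

The pair shown is made of two reactions of a single class: from left to right as drawn, a 1,3-dipolar cycloaddition of a sulfine (a thiocarbonyl oxide) to an alkene each time.

One change separates the two structures: the group on C1 is trifluoroacetyl in the trifluoroacetyl member and formyl in the formyl member. The rest of the account covers both reactions. Left-hand side: two separate molecules. One is the sulfine, with an isopropyl group on C7, a C7-S9 double bond, and S9 bonded to O8, formal plus on S9, formal minus on O8. The other is the alkene, C1 doubly bonded to C2, with C2 a methylene end. Right-hand side: one neutral molecule, a ring of five atoms running C7, S9, O8, C2, C1 and back to C7. New on the right: C7-C1 forms and O8-C2 forms, so two bonds close the ring. Gone on the right: the two double bonds. C7-S9 drops to a single bond, and C1-C2 drops to a single bond. The formal charges on S9 and O8 are gone too. The changed group is bonded directly to C1 on each side, an atom whose bonds change; in the ring, C1 stands between C7 and C2. Both groups reach C1 through a carbonyl carbon, and the difference lies one atom out, on that carbon: a trifluoromethyl group in the trifluoroacetyl member, a hydrogen in the formyl member.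

What is compared throughout is the electronic reaction energy at B3LYP-D3(BJ)/def2-SVP; reactants and products keep their gas-phase structures, and the solvent model is applied to these in a single-point calculation; two reaction energies within 1.0 kcal/mol of each other are too close to call; otherwise the more negative one is named as the lower; right-hand side less left-hand side, taken between the separate, relaxed molecules of the two sides: that is either member's reaction energy.

For the reaction energy in the gas phase the calculation returns -43.9 kcal/mol for the trifluoroacetyl member and -40.5 kcal/mol for the formyl member; the two differ by 3.4 kcal/mol, with the trifluoroacetyl member the lower.

The reaction energies in a conductor-like polarizable continuum model of toluene are -41.8 kcal/mol (the trifluoroacetyl member) and -38.7 kcal/mol (the formyl member): the trifluoroacetyl member is lower in reaction energy by 3.1 kcal/mol.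

Run the formyl member's reaction forwards and the trifluoroacetyl member's backwards, on paper: the energy of that exchange is the formyl member's reaction energy less the trifluoroacetyl member's.

From the gas phase to the conductor-like model of toluene, +2.1 kcal/mol is the shift of the trifluoroacetyl member's reaction energy and +1.8 kcal/mol that of the formyl member's; the difference was +3.4 kcal/mol and becomes +3.1 kcal/mol: a change of 0.3 kcal/mol.

Within the class (480 counted pairs from 376 reactions), a reaction energy shifts by 1.8 kcal/mol in the median, a difference by 0.3 kcal/mol (sizes only); eight in ten differences change by 0.5 kcal/mol at most; a lower member is named in the gas phase in 374 pairs; in the conductor-like model of toluene that member stays lower in 364, gives way in none, and the call is too close in 10; this pair is part of that count.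

If a further pair from the class is to be judged, take the difference in the conductor-like model of toluene to be its value in the gas phase: within 0.5 kcal/mol of that value eight times out of ten; the lower member stays the lower in 364 of 374 pairs that can be ranked; the 0.3 kcal/mol of a difference compares with 1.8 kcal/mol for a reaction energy on its own: at least double; agreement between the two settings is counted; the accuracy of the continuum model is a separate matter.

This pair's own difference changes by 0.3 kcal/mol between the two settings, within the rule's 0.5 kcal/mol; the ranking is the same both times: the trifluoroacetyl member lies lower in the gas phase and in the conductor-like model of toluene.

How often such an estimate holds was counted on some computed cases of the class; for further cases it may hold less often.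

The def2-SVP basis is too small for the bonds of oxidised sulfur. The gas-phase reaction energies are better taken from ωB97M-V/def2-TZVP, which on the same geometries gives -34.3 kcal/mol for the trifluoroacetyl member and -32.5 kcal/mol for the formyl member.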